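`O=[C:8]1[O:4][CH2:1][CH:6]=[CH:5][C@H:3]1C(F)(F)F>>O=[C:8]=[O:4].FC(F)(F)/[CH:3]=[CH:5]/[CH:6]=[CH2:1]`

`O=[C:8]1[O:4][CH2:1][CH:6]=[CH:5][C@H:3]1C1CC1>>O=[C:8]=[O:4].C1CC1/[CH:3]=[CH:5]/[CH:6]=[CH2:1]`

Taken from left to right as drawn, the one reaction is a retro-hetero-Diels-Alder loss of carbon dioxide from a 3,6-dihydro-2-pyranone to a diene and so is the other.

The single change between the two structures is the group on C3: a trifluoromethyl group in the trifluoromethyl member, a cyclopropyl group in the cyclopropyl member. On the left-hand side of each member stands one molecule, a six-membered cyclic ester with a double bond in its ring. On the right-hand side stand two molecules: carbon dioxide and an open-chain diene that carries the group at one end. The bonds that change are the same in the two members. The ring is opened at two places: C3-C8 breaks and C1-O4 breaks. The carbon dioxide on the right-hand side holds C8 and O4, and O4-C8 rises to a double bond there. The diene chain is made up of C3, C5, C6 and C1: C3-C5 rises to a double bond, C6-C1 rises to a double bond, and C5-C6 drops to a single bond. On both sides the group sits directly on C3, an atom whose bonds change. On the left-hand side, C3 is a ring atom bonded to C8 and C5; on the right-hand side, C3 is the diene end opposite the methylene end C1.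

At neither level is a structure relaxed again: reactants and products stand as optimised at B3LYP-D3(BJ)/def2-SVP; neither the kind of energy nor the medium changes: each number is an electronic reaction energy in the gas phase; right-hand side less left-hand side, taken between the separate, relaxed molecules of the two sides: that is either member's reaction energy; lower means further towards the negative; at 1.0 kcal/mol or less apart, two reaction energies are too close to call.

The trifluoromethyl member has a reaction energy of -1.1 kcal/mol at B3LYP-D3(BJ)/def2-SVP, the cyclopropyl member one of -2.4 kcal/mol: a difference of 1.3 kcal/mol, and the cyclopropyl member lies lower.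

At ωB97M-V/def2-TZVP, -1.6 kcal/mol is computed as the reaction energy of the trifluoromethyl member, -1.9 kcal/mol as that of the cyclopropyl member; with a difference of 0.3 kcal/mol no lower member is named.

Subtracting the trifluoromethyl member's reaction energy from the cyclopropyl member's gives the energy of a formal exchange: the cyclopropyl member's reaction forwards, the trifluoromethyl member's backwards.

On going from B3LYP-D3(BJ)/def2-SVP to ωB97M-V/def2-TZVP the reaction energy of the trifluoromethyl member shifts by -0.5 kcal/mol, the one of the cyclopropyl member by +0.5 kcal/mol; that takes the difference from -1.3 kcal/mol to -0.3 kcal/mol: a change of 1.0 kcal/mol.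

For 387 pairs from 306 reactions of the class, a pair's difference changes by a median of 0.4 kcal/mol, against 1.3 kcal/mol for a reaction energy alone, both as sizes; in eight pairs out of ten the change is 1.2 kcal/mol or less; of 285 pairs with a lower member at B3LYP-D3(BJ)/def2-SVP, that member is still the lower at ωB97M-V/def2-TZVP in 254, the other one in none, and the call is too close in 31; this pair is part of that count.

For a pair of the class that was not counted, take the difference as it stands at B3LYP-D3(BJ)/def2-SVP and use that value at ωB97M-V/def2-TZVP: eight pairs out of ten stay within 1.2 kcal/mol; of the 285 ranked pairs the ranking survives in 254; the 0.4 kcal/mol of a difference compares with 1.3 kcal/mol for a reaction energy on its own: at least double; the accuracy of either level is not what these counts test.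

The rule, applied to this pair, misses by 1.0 kcal/mol, within the 1.2 kcal/mol allowed; the cyclopropyl member lies lower at B3LYP-D3(BJ)/def2-SVP, while at ωB97M-V/def2-TZVP no lower member can be named.

How often such an estimate holds was counted on some computed cases of the class; for further cases it may hold less often.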